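`O=[N+]([O-])[CH2:7][C@H:6](C(F)(F)F)[O:3][CH:8]=[O:5]>>[OH:5][CH:8]=[O:3].O=[N+]([O-])/[CH:7]=[CH:6]\C(F)(F)F`

`CC(C)(C)[C@@H:6]([CH2:7][N+](=O)[O-])[O:3][CH:8]=[O:5]>>CC(C)(C)/[CH:6]=[CH:7]\[N+](=O)[O-].[O:3]=[CH:8][OH:5]`

The two reactions drawn here belong to one class: read from left to right, each is an ester pyrolysis (syn elimination of an acid from a carboxylic or carbonic ester).

The single change between the two structures stands on C6: the trifluoromethyl member carries a trifluoromethyl group there, and the tert-butyl member carries a tert-butyl group. The rest of the drawing is common to both. Each molecule is a formate ester. C6 bears the changed group, one hydrogen and the ester oxygen O3, and it is joined to the methylene carbon C7, which carries the nitro group. O3 is bonded to the formyl carbon C8, whose carbonyl oxygen is O5. In both reactions the H7-O5 bond forms, and the H7-C7 and C6-O3 bonds break. In the same step, C7-C6 rises to a double bond, O3-C8 rises to a double bond and C8-O5 drops to a single bond. At the transition state, the reacting atoms form a ring of six atoms. The changed group is bonded directly to C6, one of the reacting atoms of that ring. Each reaction gives two products: formic acid, which holds H7, O3, C8 and O5, and a nitroalkene that carries the changed group on C6 and the nitro group on C7.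

The energies in both media rest on the geometries optimised in the gas phase; the two barriers have the same kind of zero: the reactant at its lowest located minimum; gaps of 1.0 kcal/mol or less are left uncalled; the barriers are given in electronic energy, all of them at B3LYP-D3(BJ)/def2-SVP.

In the gas phase the calculation gives 48.4 kcal/mol for the trifluoromethyl member and 44.5 kcal/mol for the tert-butyl member: the two lie 3.9 kcal/mol apart, and the tert-butyl member has the lower barrier.

The trifluoromethyl member's barrier stands at 46.9 kcal/mol and the tert-butyl member's at 43.8 kcal/mol in a conductor-like polarizable continuum model of toluene: the two lie 3.1 kcal/mol apart, and the tert-butyl member has the lower barrier.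

The change from the gas phase to the conductor-like model of toluene moves the trifluoromethyl member's barrier by -1.5 kcal/mol and the tert-butyl member's by -0.7 kcal/mol; the tert-butyl member's barrier less the trifluoromethyl member's makes a gap of -3.9 kcal/mol before the change and of -3.1 kcal/mol after, a move of 0.8 kcal/mol.

Across 204 counted pairs of 220 reactions in this class, the median size of a barrier's move is 0.3 kcal/mol, that of a gap's move 0.4 kcal/mol; 0.8 kcal/mol or less is the move of eight gaps in ten; where the gap is called in the gas phase, in 146 pairs, the order holds in the conductor-like model of toluene in 141, turns in none and is too close to call in 5; the class's count takes in this pair too.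

When a further pair of the class is taken up, the estimate of the gap in the conductor-like model of toluene is the gap in the gas phase, to within 0.8 kcal/mol in eight cases of ten; a barrier's own median move, 0.3 kcal/mol, does not exceed a gap's 0.4 kcal/mol; these numbers leave aside how near the continuum model comes to the truth.

This pair's own move of the gap, 0.8 kcal/mol, lies within the 0.8 kcal/mol that covers eight cases of ten; and the order stands: the lower barrier is the tert-butyl member's in the gas phase and in the conductor-like model of toluene.

How often such an estimate holds was counted on some computed cases of the class; for further cases it may hold less often.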